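`CO/[CH:9]=[CH:6]/[CH:3]=[CH2:1].N#C/[CH:2]=[CH:5]\C#N`

The forecaster thought first of the methoxy group on C9 and of the two cyano groups on the other molecule. Drawn out, the reaction is `CO/[CH:9]=[CH:6]/[CH:3]=[CH2:1].N#C/[CH:2]=[CH:5]\C#N>>CO[C@H:9]1[CH:6]=[CH:3][CH2:1][C@@H:2](C#N)[C@H:5]1C#N`. A four-carbon chain with two double bonds meets a single double bond, and the product holds a six-membered ring. C1-C2 forms and C9-C5 forms. For names, partner A is `[CH2:1]=[CH:3]/[CH:6]=[CH:9]/OC`, which bears C1, C3, C6 and C9, and partner B is `N#C/[CH:2]=[CH:5]\C#N`, which bears C2 and C5.

The forecaster reasoned that the methoxy group would push electron density toward C1, the chain end remote from it. It reasoned that C1 should therefore be the more nucleophilic terminus, and that C9 should be the less nucleophilic one. The cyano groups were expected to pull down the empty orbital of their molecule, so the forecaster thought that the barrier should sit below that of an unsubstituted pair. The forecaster argued that the bond at C1 should be the tighter of the two new bonds at the saddle point, and that the bond at C9 should still be stretched. For the barrier, the forecaster assumed a small electronic part, and it reasoned that bringing two molecules together would add an entropic cost on top. The forecaster judged that the saddle point should come early, since it expected a strongly exergonic reaction with both new bonds still long.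

Now the calculation, geometry before energy. The reacting atoms form a ring of six atoms at the endo saddle point, which carries a single imaginary frequency of 466i cm-1. At the methylene end, the optimised structure has a C1-C2 distance of 2.05 Å at the transition state. On this distance, the forecast of 2.05 Å for C1-C2 came out exactly right, which counts as a hit. At the methoxy-bearing end the same structure shows a C9-C5 distance of 2.43 Å. The forecast of 2.55 Å for C9-C5 came out 0.12 Å too long, which counts as a hit.

How far have the bonds come? A note on definitions for my later self: charges are IAO charges and bond orders are Wiberg bond orders in the IAO basis, at B3LYP-D3(BJ)/def2-SVP. In these terms C1-C2 has made 48% of its change in bond order at the transition state, and C9-C5 has made 26% of its change in bond order. The average is worth keeping too: on average the two forming bonds stand at 37% of their change in bond order. As for where the saddle point lies on the path, the blind forecast that the transition state would be early holds: the transition state is early.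

Charge moves between the two molecules as well: partner A has given up 0.28 e of charge at the transition state. The orbital energies go with this direction, because the gap from the HOMO of partner A to the LUMO of partner B at B3LYP-D3(BJ)/def2-SVP, 2.6 eV, is smaller than the gap from the HOMO of partner B to the LUMO of partner A at B3LYP-D3(BJ)/def2-SVP, 8.0 eV.

Finally the energies, with the convention written down once: barriers are counted from the separated molecules; unless something else is named they are given in free energy (low modes after Grimme, 1 M), in the gas phase, at ωB97M-V/def2-TZVP//B3LYP-D3(BJ)/def2-SVP. The far side of the path comes with a -26.9 kcal/mol reaction energy in free energy (low modes after Grimme, 1 M) between the separate, relaxed molecules of the two sides at ωB97M-V/def2-TZVP//B3LYP-D3(BJ)/def2-SVP in the gas phase. The functional matters for the height, and I want the whole spread on hand: keeping the structures of the saddle point and of the minima on both sides as B3LYP-D3(BJ)/def2-SVP gave them, the barrier in free energy (low modes after Grimme, 1 M) above the separated molecules in the gas phase is 21.9 kcal/mol at B3LYP-D3(BJ)/def2-SVP, 25.2 kcal/mol at M06-2X/6-311+G(d,p), 19.5 kcal/mol at PBE0-D3(BJ)/def2-SVP, 28.7 kcal/mol at ωB97X-D/def2-TZVP and 28.0 kcal/mol at ωB97M-V/def2-TZVP. Against the value at the reference level, the blind forecast of 24.0 kcal/mol for the barrier in free energy (low modes after Grimme, 1 M) above the separated molecules at ωB97M-V/def2-TZVP//B3LYP-D3(BJ)/def2-SVP in the gas phase came out 4.0 kcal/mol too low.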